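Two bonds have to be broken in `CC1(C)C[C@H:1]2[CH:3]=[CH:9][C@@H:2]1[C:4](=O)[O:6]2>>O=[C:4]=[O:6].CC1(C)C[CH:1]=[CH:3][CH:9]=[CH:2]1`, C2-C4 and C1-O6, and no pair of atoms that stands apart on the left is joined on the right. As drawn, from left to right, this step is a retro-Diels-Alder loss of carbon dioxide from the bicyclic adduct of a 2-pyrone and an alkene. The reactant, `CC1(C)C[C@H:1]2[CH:3]=[CH:9][C@@H:2]1[C:4](=O)[O:6]2`, has C1 and C2 as its bridgeheads, and three bridges of two atoms each run between them. One bridge is the double bond between C3 and C9, with C3 on C1 and C9 on C2. The second is the ester link, with C4 on C2 and O6 on C1, and C4 bears a carbonyl oxygen. The third is a saturated pair: a methylene group on C1, bonded to a carbon with two methyl groups on C2. Each bridgehead carries one hydrogen. Two molecules stand on the right. One is carbon dioxide, `O=[C:4]=[O:6]`, whose carbon is C4 and one of whose oxygens is O6. O6-C4 rises to a double bond. The other product, `CC1(C)[CH:2]=[CH:9][CH:3]=[CH:1]C1`, is a six-membered carbon ring with two double bonds. C3-C1 rises to a double bond, C2-C9 rises to a double bond, and C9-C3 drops to a single bond. The double bond at C1 has the methylene group as its neighbour, and the one at C2 has the carbon with two methyl groups. The two levels differ in how the energy is computed, not in the structures: the geometries are those of B3LYP-D3(BJ)/def2-SVP; electronic energies in the gas phase are used throughout; each reaction energy is taken between the separate, relaxed molecules of the two sides. This step's reaction energy is -9.1 kcal/mol at B3LYP/def2-SVP and -3.0 kcal/mol at B3LYP-D3(BJ)/def2-SVP: the reaction energy shifts by +6.1 kcal/mol. Over 384 counted steps of this class, the same change of level shifts the reaction energy by +6.2 kcal/mol in the median, by +5.5 kcal/mol to +7.2 kcal/mol in eight of ten; among those counted, this step lies inside that span. As to a further step of the class, the class's rule gives that step's reaction energy at B3LYP-D3(BJ)/def2-SVP as the one at B3LYP/def2-SVP plus 6.2 kcal/mol, give or take 1.0 kcal/mol (how far that span reaches from its median); the margin tells how well the one level can stand in for the other in this class, not how accurate either is. On this step: -9.1 kcal/mol plus 6.2 kcal/mol gives -2.9 kcal/mol; the calculation at B3LYP-D3(BJ)/def2-SVP has -3.0 kcal/mol, 0.1 kcal/mol away, inside the margin.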